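Student: How close can somebody come to the transition state of this cycloaddition from the drawn structures alone, and what does the calculation say afterwards?

Let us begin with what the forecaster had on the table. It saw the two reactants and the product as drawn, it was told which bonds change, and it knew the method and the medium and what was asked. It saw no energy, no length and no bond order from the calculation. Here is the reaction with its labels: `N#CC[N:2]=[N+:9]=[N-:7].C[C:8]#[C:5]C=O>>C[c:8]1[n:2](CC#N)[n:9][n:7][c:5]1C=O`. To fix the names, partner A is `N#CC[N:2]=[N+:9]=[N-:7]`, which bears N2, N7 and N9, and partner B is `C[C:8]#[C:5]C=O`, which bears C5 and C8. Reading the drawing, N2 is the nitrogen that carries the cyanomethyl group, N9 is the middle nitrogen and N7 the end one. C8 carries the methyl group and C5 carries the formyl group. N2-C8 forms and N7-C5 forms, and that closes the ring of the product, a ring of five atoms.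

Now the reasoning. The forecaster pictured both new bonds being made in one transition state. The forecaster reasoned that the formyl group on C5 would pull density out of the triple bond and make its empty orbital easier to reach for the filled orbital of the azide. It reasoned that the methyl group on C8 would push a little density back and cost something. The cyanomethyl group was expected to pull the filled orbital of the azide down, and the forecaster thought that this would make the orbital match poorer than with a plain alkyl azide. Weighing these effects, the forecaster concluded that the barrier should be that of an activated but internal alkyne meeting an azide depleted of density.

For the geometry the forecaster argued from orbital lobes. It reasoned that the filled orbital of the azide would have its largest lobe on N2 and that the empty orbital of the other molecule would have its largest lobe on C8. N2-C8 was therefore expected to be the shorter of the two contacts at the transition state, and N7-C5 was expected to be the longer. The forecaster thought that both distances would still be well away from their final values, but it reasoned that the triple bond would already be bent and the azide already curved. From this the forecaster concluded that the transition state should be central.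

Then the calculation, starting with the geometry. At the saddle point the reacting atoms form a ring of five atoms, and the optimised structure has N2-C8 at 2.14 Å at the transition state. On that distance, the forecast of 2.18 Å for N2-C8 came out 0.04 Å too long, which counts as a hit. The other contact comes out as N7-C5 at 2.24 Å. The forecast of 2.32 Å for N7-C5 came out 0.08 Å too long, which counts as a hit. For scale, the finished ring has N2-C8 at 1.36 Å at the product end of the path and N7-C5 at 1.37 Å.

Before asking how high the saddle point stands, a convention is needed: unless something else is named, an energy here is an electronic energy at ωB97M-V/def2-TZVP on geometries from B3LYP-D3(BJ)/def2-SVP in the gas phase, and a barrier is counted from the complex of the two partners. The climb is found to be a 22.0 kcal/mol barrier in electronic energy above the complex of the two partners at ωB97M-V/def2-TZVP//B3LYP-D3(BJ)/def2-SVP in the gas phase. For the height, then, the blind forecast of 21.0 kcal/mol for the barrier in electronic energy above the complex of the two partners at ωB97M-V/def2-TZVP//B3LYP-D3(BJ)/def2-SVP in the gas phase came out 1.0 kcal/mol too low, which counts as a hit. Beyond the saddle point the path ends in the triazole, with a -74.6 kcal/mol reaction energy in electronic energy between the minima at the two ends of the path at ωB97M-V/def2-TZVP//B3LYP-D3(BJ)/def2-SVP in the gas phase.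

What remains is where along the way the saddle point lies, and lengths are joined here by bond orders. A word on terms: by bond order is meant the Wiberg bond order in the IAO basis, by charge the IAO charge, at B3LYP-D3(BJ)/def2-SVP. The two new contacts show a bond order of 0.29 for N2-C8 at the transition state and a bond order of 0.27 for N7-C5. Counted as progress, on average the two forming bonds stand at 22% of their change in bond order. As to the place of the saddle point, the blind forecast that the transition state would be central does not hold: the transition state is early.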